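Which bonds have to be made and broken in `N[NH:6][NH:4][CH2:5][CH2:1]O>>N/[N:6]=[NH+:4]/[CH2-:5].O[CH3:1]`, and what does the barrier of this step come to in two kinds of calculation?

C1-H6 has to be made, and C1-C5 and N6-H6 have to be broken. A carbon-hydrogen bond forms, a carbon-carbon bond breaks, a hydrogen-nitrogen bond breaks and a nitrogen-nitrogen single bond becomes a double bond: this step and the other members of its class, steps that start from one molecule, taken from a public data set and computed anew, share this pattern of bonds. The sorting looks at the changing bonds and at which of them share an atom, at nothing beyond in the molecule; the members hold up to 10 non-hydrogen atoms.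

The reactant `N[NH:6][NH:4][CH2:5][CH2:1]O` is one open chain of six non-hydrogen atoms: an amino nitrogen, N6, N4, C5, C1 and a hydroxyl oxygen. N6 carries the amino group and H6, its one hydrogen, and a single bond joins it to N4. N4 carries one hydrogen and links N6 to C5. C5 and C1 are both methylene carbons, and C1 bears the hydroxyl group. The molecule has no ring and no formal charge. At the saddle point the reacting atoms form a ring of five atoms, running C1, C5, N4, N6, H6. Two molecules come out of the step. In `[CH2-:5]/[NH+:4]=[N:6]/N`, N6-N4 is a new double bond and N6 now bears the amino group and no hydrogen, N4 has a positive formal charge, and C5 is a methylene end with a negative formal charge. In `[CH3:1]O`, methanol, C1 bears the former H6 in place of its bond to C5.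

Electronic energies in the gas phase, barriers from the minimum at the reactant end of the path; both levels on geometries from B3LYP-D3(BJ)/def2-SVP. This step's barrier reads 70.6 kcal/mol at M06-2X/def2-TZVP and 70.5 kcal/mol at ωB97M-V/def2-TZVP, a move by -0.1 kcal/mol. Its class, 57 steps computed alike, has a median of 0.0 kcal/mol for that change, with eight of ten from -0.5 kcal/mol to +0.4 kcal/mol: this step lies inside that span. The class's median move, 0.0 kcal/mol, is small: what counts on a next step of this class computed alike is the allowance: the barrier at M06-2X/def2-TZVP with the median added came within 0.5 kcal/mol of the barrier at ωB97M-V/def2-TZVP in eight of ten or more of these steps. If nothing is added, this step's barrier at M06-2X/def2-TZVP is 0.1 kcal/mol off the one at ωB97M-V/def2-TZVP; adding the median gives 70.6 kcal/mol and leaves 0.1 kcal/mol: within the allowance. This step belongs to the 57 steps counted.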